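`CO[Si](OC)(OC)[C@:8]12[C@@H](C#N)C[C@H:5]([N:1]=[N:4]1)[N:3]=[N:6]2`

The reacting atoms of this bicyclic compound are unlike in what they carry. C8 bears the trimethoxysilyl group and is joined to the ring carbon that holds the cyano group, whereas C5 bears a hydrogen and is joined to the ring methylene carbon. Each of the two bridgeheads also holds two nitrogens: C8 is bonded to N4 and N6, C5 to N1 and N3. N1 and N4 are linked by a double bond, as are N3 and N6.

The step under discussion is `CO[Si](OC)(OC)[C@:8]12[C@@H](C#N)C[C@H:5]([N:1]=[N:4]1)[N:3]=[N:6]2>>CO[Si](OC)(OC)[C:8]1=[N:4][N:1]=[CH:5]C[C@@H]1C#N.[N:3]#[N:6]`. The step drawn here, read from left to right, is a retro-Diels-Alder loss of dinitrogen from the bridged adduct of an azine and an alkene or allene. Two bonds break, C8-N6 and N3-C5, and N3 and N6 leave as dinitrogen. C8-N4 and C5-N1 each rise to a double bond, and N1-N4 drops to a single bond. The ring that remains is six-membered.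

The forecaster reasoned that the strong triple bond of dinitrogen and the conjugation gained in the remaining ring should make the loss favourable. The forecaster judged that this should hold the barrier down and put the transition state early on the path. It reasoned that the silicon substituent should stabilise electron deficiency or radical character at C8, and it expected C8-N6 to lengthen ahead of N3-C5. It expected both bonds to break at a single transition state with no intermediate, so that the path would run in one stage.

Following the path from the reactant end calls for a convention. Unless something else is named, barriers are counted from the minimum at the reactant end of the path and given in electronic energy, in the gas phase, at B3LYP-D3(BJ)/def2-SVP. Likewise, by bond order is meant the Wiberg bond order in the IAO basis. C8-N6 and N3-C5 are the bonds to watch: the point at 4% of the stretch of the path in which the bonds change has an electronic energy at B3LYP-D3(BJ)/def2-SVP in the gas phase of 2.5 kcal/mol above the minimum at the reactant end of the path, with 1.58 Å for C8-N6 (bond order 0.87), 1.53 Å for N3-C5 (0.91).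

Where does the transition state lie? The transition state comes at 29% of the stretch of the path in which the bonds change. The blind forecast that the transition state would be early does not hold: at the transition state the two breaking bonds stand, on average, at 40% of their change in bond order; under 40% counts as early and over 60% as late, so it is central; the per cent of the stretch measures something else, the place on the way. This transition state carries an 11.4 kcal/mol barrier above the minimum at the reactant end of the path, in electronic energy at ωB97M-V/def2-TZVP//B3LYP-D3(BJ)/def2-SVP in the gas phase. Along the path itself the calculation finds an 8.5 kcal/mol barrier above the minimum at the reactant end of the path, in electronic energy at B3LYP-D3(BJ)/def2-SVP in the gas phase. The blind forecast of 16.0 kcal/mol for the barrier in electronic energy above the minimum at the reactant end of the path at B3LYP-D3(BJ)/def2-SVP in the gas phase was 7.5 kcal/mol too high.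

Do C8-N6 and N3-C5 change together or one after the other? C8-N6 reaches half of its change at 33% of the stretch of the path in which the bonds change, and N3-C5 reaches half of its change at 37% of that stretch. The blind forecast that C8-N6 would change before N3-C5 along the path stays open: the calculation does not settle it. Over the whole stretch, the forecast that the path would run in one stage holds: along the path the bonds change in one stage.

Then C8-N6 and N3-C5 once more: the point at 99% of the stretch of the path in which the bonds change has an electronic energy at B3LYP-D3(BJ)/def2-SVP in the gas phase of 22.2 kcal/mol below the minimum at the reactant end of the path, with 2.45 Å for C8-N6 (bond order 0.05), 2.51 Å for N3-C5 (0.05). The point at 99% of that stretch is not the path's end: its energy stands 16.4 kcal/mol above the minimum at the product end of the path. For the whole step the calculation has a reaction energy of -38.6 kcal/mol between the minima at the two ends of the path, in electronic energy at B3LYP-D3(BJ)/def2-SVP in the gas phase.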